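Question: for the fragmentation `C=[C:3]([CH3:4])[C:6](C)(N)[C:9]#[CH:2]>>C=[C:3]=[CH2:4].C[C:6](N)=[C:9]=[CH2:2]`, what does a forecast from the structures alone say about the barrier, about the two bonds to H4 and about the look of the transition state, and what does the calculation give?

The forecaster thought at once of a fragmentation through a six-membered arrangement of H4, C4, C3, C6, C9 and C2. The drawn structures say this much. The reactant is `[CH:2]#[C:9][C:6](C)(N)[C:3](=C)[CH3:4]`, and the products are `C=[C:3]=[CH2:4]` and `[CH2:2]=[C:9]=[C:6](C)N`. C2-H4 forms, H4-C4 breaks and C6-C3 breaks. C4-C3 rises to a double bond, C6-C9 rises to a double bond, and the triple bond of the alkyne becomes a double bond in the product.

The forecaster reasoned that C3 is a vinylic carbon. It expected the new double bond at C3 to form perpendicular to the one that is there, and it expected no allylic help for it. The forecaster judged that making two cumulated systems from an alkyne, an alkene and a single bond should cost a great deal of energy. It also thought that the alkyne carbon would have to bend to take up the hydrogen. The amino group on C6 was expected to help somewhat, through its lone pair. The forecaster thought that the quaternary substitution at C6 should weaken the breaking carbon-carbon bond. Even so, the forecaster expected a high barrier. The forecaster argued that so endothermic a step should have a transition state that looks like the products. It expected the hydrogen transfer to be more than half complete, so that the forming bond to H4 should be the shorter of the two. The forecaster concluded that the transition state would be late.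

The saddle point and the energies are the RGD1 data set's: electronic energies at B3LYP-D3/TZVP in the gas phase, each side as the set optimised it, each molecule on its own. The set assigned the saddle point to this reaction with a trained classifier and reports no path followed from it at a DFT level. Bond orders (Wiberg, IAO basis) and IAO charges are ours, at B3LYP-D3(BJ)/def2-SVP on the set's geometries.

The optimised saddle point has C2-H4 at 1.34 Å at the transition state. For this forming bond, the forecast of 1.28 Å for C2-H4 was 0.06 Å too short, which counts as a hit. The other bond to the hydrogen comes next, with H4-C4 at 1.39 Å. The forecast of 1.50 Å for H4-C4 was 0.11 Å too long, which counts as a hit. The carbon-carbon bond that breaks is found as C6-C3 at 2.29 Å, with a C6-C3 bond order of 0.34.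

Now the energies. Between the reactant and the two products the calculation finds a 21.5 kcal/mol reaction energy. For the back reaction there is a reverse barrier of 37.6 kcal/mol above the separate products. The forward step has a barrier of 59.1 kcal/mol above the reactant. On that height: the blind forecast of 70.0 kcal/mol for the barrier was 10.9 kcal/mol too high.

How far have the bonds come at the saddle point? By the bond orders, C2-H4 has made 50% of its change in bond order at the transition state, and H4-C4 has made 52% of its change in bond order. C6-C3 has made 64% of its change in bond order. The three forming and breaking bonds have made 55% of their change in bond order on average. As to where the saddle point stands between the two sides, the blind forecast that the transition state would be late does not hold: this is a central transition state.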